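`C[N:9](C)[CH:8](C)[CH2:2][O:5]N`

The ring of reacting atoms at the saddle point has four members, taken in the order C2, O5, C8, N9, in the reaction `C[N:9](C)[CH:8](C)[CH2:2][O:5]N>>C[N:9](C)[CH2:2][CH:8](C)[O:5]N`. The class of this step gathers steps that start from one molecule, drawn from two public data sets and recomputed at one level, in each of which, as here, a carbon-nitrogen bond forms, a carbon-oxygen bond forms, a carbon-nitrogen bond breaks and a carbon-oxygen bond breaks. The class takes in which changing bonds share an atom and leaves out all else in a structure; in size the members go up to 9 non-hydrogen atoms. The reactant is a neutral open chain with no formal charge on any atom. C2 is a methylene carbon with two hydrogens, bonded to C8 and to O5. C8 is a methine carbon: besides C2 it bears one hydrogen, a methyl group and N9. N9 is the nitrogen of a dimethylamino group, with three bonds to carbon and no hydrogen. O5 has two single bonds, one to C2 and one to the nitrogen of a terminal amino group, which carries two hydrogens. Every bond at the four reacting atoms is a single bond. C2-O5 breaks and C8-N9 breaks, while C2-N9 forms and C8-O5 forms. The new C2-N9 bond gives the product a dimethylaminomethyl end, and the new C8-O5 bond makes C8 the carbon that bears the methyl group, one hydrogen and the oxygen of the aminooxy group. In this class one molecule passes through the saddle point; level, geometries and harmonic frequencies: B3LYP-D3(BJ)/def2-SVP; an ideal gas, 298.15 K, 1 atm; barriers count from the minimum at the reactant end of the path. The Gibbs free energy of activation is the electronic barrier plus the changes in zero-point energy and thermal enthalpy, plus the entropy term, which is minus the temperature times the change in entropy. This step has an electronic barrier of 78.5 kcal/mol; in free energy it stands at 76.0 kcal/mol: a correction of -2.5 kcal/mol. Four in five of 104 counted steps of the class show a correction from -5.5 kcal/mol to -2.4 kcal/mol, median -4.1 kcal/mol; this step's correction lies inside that range. With 4.1 kcal/mol taken off, the electronic barrier met the barrier in free energy within 1.7 kcal/mol in at least four of five counted steps; the same serves for a further step of the class. Applied here the rule yields 74.4 kcal/mol, the calculation 76.0 kcal/mol; that leaves 1.6 kcal/mol, which is inside the margin.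

How often such an estimate holds was counted on some computed cases of the class; for further cases it may hold less often.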